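`C/[N:5]=[CH:3]/[O:8][c:1]1ccccn1`

What does a single ring substituent do to the barrier and the transition state of the step drawn below? The one change between the two structures is a hydrogen replaced by a 3-cyanophenyl group, on the ring carbon opposite C1: the hydrogen member starts from `C/N=C/Oc1ccccn1`, and the 3-cyanophenyl member reacts as `C/[N:5]=[CH:3]/[O:8][c:1]1ccc(-c2cccc(C#N)c2)cn1>>C[N:5]([CH:3]=[O:8])[c:1]1ccc(-c2cccc(C#N)c2)cn1`.

In each reactant N5 carries a methyl group and is double-bonded to C3, C3 is bonded to O8, and O8 is bonded to the ring carbon C1, which stands next to the ring nitrogen. In each product N5 carries the methyl group, C3 and C1, and C3 is double-bonded to O8. So C1-N5 forms and C1-O8 breaks in the same step, while O8-C3 rises to a double bond and C3-N5 drops to a single bond. The new group stands on no atom that gains or loses a bond, and on no neighbour of such an atom.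

Two questions are open. Does a group placed across the ring alter the barrier? Do the two bonds at C1 look different at the transition state?

The setting, unless another is named: electronic energy, ωB97M-V/def2-TZVP//B3LYP-D3(BJ)/def2-SVP, the gas phase, with a barrier measured from the reactant at its lowest located minimum. In the calculation, from the hydrogen member to the 3-cyanophenyl member the barrier in electronic energy above the reactant at its lowest located minimum at ωB97M-V/def2-TZVP//B3LYP-D3(BJ)/def2-SVP in the gas phase goes down by 1.2 kcal/mol, from 39.7 kcal/mol to 38.5 kcal/mol.

Both bonds in question end at C1, the carbon opposite the group. The bond to ask about next is C1-O8, the one that breaks. How long is it at each saddle point? C1-O8 at the transition state of the hydrogen member, 1.73 Å, is longer than that bond at the transition state of the 3-cyanophenyl member, 1.69 Å. And C1-N5, the bond that forms? The hydrogen member shows a C1-N5 distance of 1.85 Å at the transition state of the hydrogen member, and the 3-cyanophenyl member shows a C1-N5 distance of 1.82 Å at the transition state of the 3-cyanophenyl member.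

Lengths are one measure and bond order is another: by bond order is meant the Wiberg bond order in the IAO basis, at B3LYP-D3(BJ)/def2-SVP. How far has each bond come? At the transition state of the hydrogen member, C1-O8 and C1-N5 are about equally far along. Across the pair, the two members are about the same in the share of its change in bond order that C1-N5 has made and the share of its change in bond order that C1-O8 has made, all at the transition state. As for the place of the saddle point on the path, the transition state is central in both members.

Where does the step end? The computed energies of the two products give this answer: the reaction energy in electronic energy between the reactant and the product, each at its lowest located minimum at ωB97M-V/def2-TZVP//B3LYP-D3(BJ)/def2-SVP in the gas phase for the hydrogen member, -22.1 kcal/mol, and that for the 3-cyanophenyl member, -21.9 kcal/mol, are about the same.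

Last come the two barriers once more, at the level of the geometries, where the barrier in electronic energy above the reactant at its lowest located minimum at B3LYP-D3(BJ)/def2-SVP in the gas phase for the hydrogen member, 40.0 kcal/mol, is higher than that for the 3-cyanophenyl member, 38.9 kcal/mol.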